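Which bonds have to be made and broken in `C[C@@:4](c1ccc(F)cc1)([CH3:1])[O:7][CH:9]=[O:2]>>C[C:4](c1ccc(F)cc1)=[CH2:1].[O:7]=[CH:9][OH:2]`?

The step drawn here, read from left to right, is an ester pyrolysis (syn elimination of an acid from a carboxylic or carbonic ester).

One bond forms, H1-O2, and two bonds break, H1-C1 and C4-O7. H1 passes from C1, the carbon of one of the two methyl groups on C4, to O2, the carbonyl oxygen of the formate group. C1-C4 rises to a double bond, O7-C9 rises to a double bond, and C9-O2 drops to a single bond. On the left stands one molecule, `C[C:4]([CH3:1])([O:7][CH:9]=[O:2])c1ccc(F)cc1`, a formate ester: O7 joins C4 to C9, and C9 carries a hydrogen and the double bond to O2. C4 is bonded to O7, to C1, to a further methyl group and to a phenyl ring with fluorine para to C4. On the right stand two molecules. `[CH2:1]=[C:4](C)c1ccc(F)cc1` is an alkene, with C1 as its methylene end and with the methyl group and the fluorinated ring on C4. `[O:7]=[CH:9][OH:2]` is formic acid, in which O7 is the carbonyl oxygen and O2 is the hydroxyl oxygen carrying the former H1. The reacting atoms H1, C1, C4, O7, C9 and O2 form a ring of six atoms at the transition state.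

By reaction energy is meant the difference between the separate, relaxed molecules of the two sides; one set of geometries, optimised at B3LYP-D3(BJ)/def2-SVP, serves both levels; the energies are electronic, in the gas phase.

The reaction energy of this step is 17.8 kcal/mol at B3LYP-D3(BJ)/def2-SVP, 16.7 kcal/mol at ωB97M-V/def2-TZVP; that is a shift of -1.1 kcal/mol.

For this class (220 counted steps), the shift has a median of -2.0 kcal/mol, eight of ten from -3.3 kcal/mol to -0.9 kcal/mol; this step, one of those counted, lies inside that span.

With a further step of this class in hand, take 2.0 kcal/mol off the value at B3LYP-D3(BJ)/def2-SVP, and the result estimates its reaction energy at ωB97M-V/def2-TZVP, allowing 1.3 kcal/mol (how far the span above reaches from its median); the margin is on the shift between the two levels alone, not on how accurate either level is.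

For this step the rule yields 17.8 kcal/mol less 2.0 kcal/mol, that is 15.8 kcal/mol; at ωB97M-V/def2-TZVP the calculation gives 16.7 kcal/mol; the difference, 0.9 kcal/mol, is inside the margin.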